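The question is which bonds are new and which are gone in `C[Si](C)(C)[C:6]#[N+:2][O-:7].C[C:8]#[CH:4]>>C[Si](C)(C)[c:6]1[n:2][o:7][c:8](C)[cH:4]1`, and between which labelled atoms. In `C[Si](C)(C)[C:6]#[N+:2][O-:7]`, trimethylsilyl nitrile oxide, a trimethylsilyl group sits on C6, and C6 is joined to N2 by a triple bond; N2 bears a formal positive charge and its neighbour O7 a formal negative charge. In `[CH:4]#[C:8]C`, propyne, a methyl group sits on C8 and one hydrogen on C4, and these two carbons are joined by a triple bond. As drawn, from left to right, this step is a 1,3-dipolar cycloaddition of a nitrile oxide to an alkyne. The product `C[c:8]1[cH:4][c:6]([Si](C)(C)C)[n:2][o:7]1` is an isoxazole, a ring of five atoms, and it bears no formal charge. Two bonds are new on this side: C6-C4 forms between the carbon of the nitrile oxide and the terminal carbon of propyne, and O7-C8 forms between the oxygen and the carbon of propyne that bears the methyl group. No drawn bond is gone, and nothing splits off. C6-N2 and C4-C8, the two triple bonds of the reactants, are ring bonds in the product. There, C4 stands between C6 and C8, and O7 stands between N2 and C8. By reaction energy is meant the difference between the separate, relaxed molecules of the two sides; one set of geometries, optimised at B3LYP-D3(BJ)/def2-SVP, serves both levels; the energies are electronic, in the gas phase. At B3LYP/def2-SVP this step's reaction energy is -61.7 kcal/mol; at B3LYP-D3(BJ)/def2-SVP it is -67.5 kcal/mol; the shift is -5.8 kcal/mol. In this class, with 231 steps counted, the median shift is -7.0 kcal/mol, with eight of ten between -8.5 kcal/mol and -5.4 kcal/mol; this step is among those counted and lies inside that span. On a further step of the class, take 7.0 kcal/mol off its reaction energy at B3LYP/def2-SVP to estimate the one at B3LYP-D3(BJ)/def2-SVP, with a margin of 1.6 kcal/mol (how far the span above reaches from its median); such a margin covers the move from one level to the other and says nothing of the error left at the second. On this step: -61.7 kcal/mol less 7.0 kcal/mol gives -68.7 kcal/mol, where B3LYP-D3(BJ)/def2-SVP gives -67.5 kcal/mol, a gap of 1.2 kcal/mol, inside the margin.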